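At the reactant end of the path stand two partners, and each still has the bonds drawn for it. The reaction is `C[N+:9](=[CH2:5])[N-:4]C(=O)C(F)(F)F.C/[CH:3]=[CH:7]\C=O>>C[N:9]1[CH2:5][C@@H:7](C=O)[C@@H:3](C)[N:4]1C(=O)C(F)(F)F`.

The step drawn here, read from left to right, is a 1,3-dipolar cycloaddition of an azomethine imine to an alkene.

In `[CH2:5]=[N+:9](C)[N-:4]C(=O)C(F)(F)F`, N9 carries a methyl group and a double bond to the methylene carbon C5, and it bears the formal positive charge. Its neighbour N4 bears the formal negative charge and carries the trifluoroacetyl group. In `C/[CH:3]=[CH:7]\C=O`, C3 and C7 share the double bond; C3 carries a methyl group and C7 the formyl group. Two bonds form in this step, C5-C7 and N4-C3. C5 is joined to the carbon that bears the formyl group, and N4 to the carbon that bears the methyl group. C5-N9 drops to a single bond. C7-C3 drops to a single bond as well. The drawn product holds a five-membered ring with two neighbouring nitrogen atoms. That ring runs N9, C5, C7, C3, N4 and back to N9. The formyl and trifluoroacetyl groups are drawn unchanged on both sides. The path treated here has an exo transition state, with formyl as the reference group, and it is s-cis at the carbonyl group on C7.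

The energy and the bond orders along the path come from the calculation. For all that comes next, the level is B3LYP-D3(BJ)/def2-SVP in the gas phase, the energies are given in electronic energy and a barrier is counted from the complex of the two partners, unless something else is named. The charges are IAO charges and the bond orders are of Wiberg's kind, in the IAO basis. The atoms to watch are C5 and C7 on one side, N4 and C3 on the other. In the calculation, the point at 3% of the stretch of the path in which the bonds change has an electronic energy at B3LYP-D3(BJ)/def2-SVP in the gas phase of 2.7 kcal/mol above the complex of the two partners, with 2.82 Å for C5-C7 (bond order 0.05), 2.58 Å for N4-C3 (0.08).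

Where does the transition state lie? The transition state comes at 44% of the stretch of the path in which the bonds change. Which lengths and bond orders do C5-C7 and N4-C3 have there? The point at 44% of the stretch of the path in which the bonds change has an electronic energy at B3LYP-D3(BJ)/def2-SVP in the gas phase of 7.7 kcal/mol above the complex of the two partners, with 2.23 Å for C5-C7 (bond order 0.33), 2.20 Å for N4-C3 (0.32). How far have the two forming bonds changed at that stage? The two forming bonds have made 33% of their change in bond order at the transition state, on average: by that measure (under 40% early, over 60% late) it is early; where it lies on the way, in per cent of the stretch, is another measure. Along the path the bonds change in one stage. How high is the barrier? The climb to the transition state comes out as a barrier of 7.7 kcal/mol at B3LYP-D3(BJ)/def2-SVP in the gas phase, in electronic energy, above the complex of the two partners, and beside it stands a barrier of 10.7 kcal/mol at ωB97M-V/def2-TZVP//B3LYP-D3(BJ)/def2-SVP in the gas phase, in electronic energy, above the complex of the two partners.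

On the product side of the barrier, the bonds to look at are again C5-C7 and N4-C3. Then the point at 99% of the stretch of the path in which the bonds change has an electronic energy at B3LYP-D3(BJ)/def2-SVP in the gas phase of 21.9 kcal/mol below the complex of the two partners, with 1.56 Å for C5-C7 (bond order 0.93), 1.58 Å for N4-C3 (0.89). From the point at 99% of that stretch the energy has 7.3 kcal/mol yet to fall to the minimum at the product end of the path. The calculation gives a -29.2 kcal/mol reaction energy at B3LYP-D3(BJ)/def2-SVP in the gas phase, in electronic energy, between the minima at the two ends of the path.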